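`CCC[C:5]#[N+:1][S-:8].NC(=O)[CH:2]=[CH2:9]`

Both reactions start from the same partner, `CCC[C:5]#[N+:1][S-:8]`, with a propyl chain on C5, N1 in the middle and S8 at the end. The alkene is what differs. Its C9 is a bare methylene end, and C2 bears the one group that varies: the carbamoyl group in `[CH2:9]=[CH:2]C(N)=O`, the methylthio group in `[CH2:9]=[CH:2]SC`. Two bonds form, C5-C9 and S8-C2. The varied group sits directly on C2, an atom that gains a new bond, and next to C9, the atom that gains the other.

What should this change do to the barrier? The forecaster reasoned that this nitrile sulfide is an electron-rich dipole. Such a dipole should react most easily with an alkene that has a low-lying empty orbital. The forecaster thought the carbamoyl group would make the alkene electron-poor and lower that orbital. The forecaster judged that this orbital would have its largest coefficient on C9, where C5 should attack, mistaking C5 for the nucleophilic end, which in a nitrile sulfide is the sulfur. The methylthio group would do the opposite. It should leave the empty orbital high and raise the occupied one. The forecaster also argued, from that mistaken view of C5, that donation from the thioether would set the polarity of the alkene against the path, and separately that the lone pairs of the two sulfurs would repel each other at S8-C2. The forecaster concluded that the carbamoyl member would have the lower barrier and that a clear gap would separate the two.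

The level is ωB97M-V/def2-TZVP//B3LYP-D3(BJ)/def2-SVP in the gas phase and the energies are given in electronic energy, unless something else is named; a barrier is counted from the separated molecules. The order of the two barriers: the blind forecast that the carbamoyl member would have the lower barrier holds: the barrier in electronic energy above the separated molecules at ωB97M-V/def2-TZVP//B3LYP-D3(BJ)/def2-SVP in the gas phase for the methylthio member, 7.3 kcal/mol, is higher than that for the carbamoyl member, 4.7 kcal/mol. The blind forecast of 4.0 kcal/mol for the gap by which the carbamoyl member would lie below the other, both barriers taken in electronic energy above the separated molecules at ωB97M-V/def2-TZVP//B3LYP-D3(BJ)/def2-SVP in the gas phase, came out 1.4 kcal/mol too large, which counts as a hit.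

What does the change of group come to as one figure? From the methylthio member to the carbamoyl member, the barrier in electronic energy above the separated molecules at ωB97M-V/def2-TZVP//B3LYP-D3(BJ)/def2-SVP in the gas phase of the carbamoyl member lies 2.6 kcal/mol below that of the methylthio member. The geometry's own method has its pair of barriers too: the barrier in electronic energy above the separated molecules at B3LYP-D3(BJ)/def2-SVP in the gas phase for the methylthio member, 0.4 kcal/mol, is higher than that for the carbamoyl member, -1.3 kcal/mol.

What do the two saddle points look like? The group stands on C2, and the new bond at that carbon is S8-C2. How far apart are these two atoms in each member? S8-C2 at the transition state of the carbamoyl member, 2.81 Å, is shorter than that bond at the transition state of the methylthio member, 2.98 Å.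

The other new bond is C5-C9, at the methylene end. Here the calculation has a C5-C9 distance of 2.18 Å at the transition state of the carbamoyl member beside a C5-C9 distance of 2.15 Å at the transition state of the methylthio member.

How far have the bonds come at that point? The bond orders are of Wiberg's kind, in the IAO basis, at B3LYP-D3(BJ)/def2-SVP. In these terms, the two members are about the same in the share of its change in bond order that C5-C9 has made and the share of its change in bond order that S8-C2 has made, all at the transition state. On the position along the path, the transition state is early in both members.

Where does the step end? It closes the rings `CCCC1=NS[C@H](C(N)=O)C1` and `CCCC1=NS[C@H](SC)C1`, and here the reaction energy in electronic energy between the separate, relaxed molecules of the two sides at ωB97M-V/def2-TZVP//B3LYP-D3(BJ)/def2-SVP in the gas phase for the methylthio member, -51.4 kcal/mol, and that for the carbamoyl member, -52.2 kcal/mol, are about the same.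

Does the S8-C2 distance at the transition state go along with the barrier here?

In this pair the lower barrier in electronic energy above the separated molecules at ωB97M-V/def2-TZVP//B3LYP-D3(BJ)/def2-SVP in the gas phase goes with the shorter S8-C2 distance at the transition state.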